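`Cl[C:1]([CH:9]=[C:8]=[O:10])=[O:7].[CH2:2]=[O:3]`

Chlorine sits on C1 of `[O:10]=[C:8]=[CH:9][C:1](=[O:7])Cl`, which also holds O7 and is joined through C9 to C8, the carbon bearing O10. The partner is `[CH2:2]=[O:3]` in the hydrogen member and `CC(C)[CH:2]=[O:3]` in the isopropyl member. The one change sits directly on C2, the carbon of the carbonyl group C2-O3: the hydrogen member has two hydrogens there, the isopropyl member one hydrogen and the isopropyl group. C2 is itself a reacting atom. The step as drawn is `Cl[C:1]([CH:9]=[C:8]=[O:10])=[O:7].[CH2:2]=[O:3]>>Cl[C:1]1=[CH:9][C:8](=[O:10])[O:3][CH2:2][O:7]1`. Two bonds form: O7-C2 and C8-O3. C2-O3, C9-C8 and O7-C1 each drop to a single bond, and C1-C9 rises to a double bond.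

What does the isopropyl group do to the barrier? The forecaster reasoned that the group should donate electrons toward O3 and ease its attack on C8. It thought that C2 would lose electrophilicity and that the group would get in the way of the ring closing there. The forecaster judged that cost to be slight, since O7-C2 should be the lagging bond. It also expected a small attractive contact between the group and the ketene framework. The forecaster concluded that the gains should outweigh the penalties and that the isopropyl member should have the lower barrier. It guessed a size for that gap as well.

Unless something else is named, an energy here is an electronic energy at ωB97M-V/def2-TZVP on geometries from B3LYP-D3(BJ)/def2-SVP in the gas phase, and a barrier is counted from the separated molecules. The blind forecast that the isopropyl member would have the lower barrier holds: the barrier in electronic energy above the separated molecules at ωB97M-V/def2-TZVP//B3LYP-D3(BJ)/def2-SVP in the gas phase for the isopropyl member, 3.0 kcal/mol, is lower than that for the hydrogen member, 5.1 kcal/mol. On the size of the difference, the blind forecast of 1.5 kcal/mol for the gap by which the isopropyl member would lie below the other, both barriers taken in electronic energy above the separated molecules at ωB97M-V/def2-TZVP//B3LYP-D3(BJ)/def2-SVP in the gas phase, came out 0.6 kcal/mol too small, which counts as a hit.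

From one member to the other, the barrier in electronic energy above the separated molecules at ωB97M-V/def2-TZVP//B3LYP-D3(BJ)/def2-SVP in the gas phase of the isopropyl member lies 2.1 kcal/mol below that of the hydrogen member. For comparison, the barrier in electronic energy above the separated molecules at B3LYP-D3(BJ)/def2-SVP in the gas phase for the hydrogen member, 0.4 kcal/mol, is higher than that for the isopropyl member, -1.2 kcal/mol.

What do the two transition states look like? The group stands on C2. The bond to ask about next is O7-C2. O7-C2 at the transition state of the isopropyl member, 2.25 Å, is longer than that bond at the transition state of the hydrogen member, 2.16 Å. At the other new bond, C8-O3 at the transition state of the hydrogen member, 1.95 Å, is longer than that bond at the transition state of the isopropyl member, 1.85 Å.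

The bond orders are of Wiberg's kind, in the IAO basis, at B3LYP-D3(BJ)/def2-SVP. With that, how far have the two forming bonds come? The mean share of their change in bond order that the two forming bonds have made at the transition state of the hydrogen member, 25%, and that at the transition state of the isopropyl member, 26%, are about the same. Within the isopropyl member, at the transition state of the isopropyl member, O7-C2 is less advanced than C8-O3. How evenly do the two bonds change? The synchronicity at the transition state of the isopropyl member, 0.55, is smaller than that at the transition state of the hydrogen member, 0.79. As for the place on the path, the transition state is early in both members.

Where does the step end? The reaction energy in electronic energy between the separate, relaxed molecules of the two sides at ωB97M-V/def2-TZVP//B3LYP-D3(BJ)/def2-SVP in the gas phase for the isopropyl member, -23.5 kcal/mol, is higher than that for the hydrogen member, -25.1 kcal/mol.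

Does the O7-C2 distance at the transition state go along with the barrier here?

In this pair the lower barrier in electronic energy above the separated molecules at ωB97M-V/def2-TZVP//B3LYP-D3(BJ)/def2-SVP in the gas phase goes with the longer O7-C2 distance at the transition state.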